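In `CC(=O)O[C:8](/[CH:4]=[N:1]/C)=[C:6](\C)[CH3:5]>>CC(=O)O/[C:8](=[CH:4]/[NH:1]C)[C:6](C)=[CH2:5]`, H5-N1 has to form and H5-C5 has to break. H5 starts on the methyl carbon C5, which is bonded to C6, and ends on N1. The chain between those two atoms runs through C6, C8 and C4. Along it, C5-C6 rises to a double bond, C6-C8 drops to a single bond, C8-C4 rises to a double bond and C4-N1 drops to a single bond. The step drawn here, read from left to right, is a [1,5] sigmatropic shift of hydrogen from a methyl group, cis to the imine carbon and facing the lone pair of nitrogen, to the nitrogen of a 1-azadiene, giving a dienamine.

How high does the saddle point of this shift stand above the reactant, and how many numbers can carry the name of its barrier? Unless something else is named, an energy here is an electronic energy at ωB97M-V/def2-TZVP on geometries from B3LYP-D3(BJ)/def2-SVP in the gas phase, and a barrier is counted from the reactant at its lowest located minimum. The hydrogen shift has a barrier in electronic energy above the reactant at its lowest located minimum at ωB97M-V/def2-TZVP//B3LYP-D3(BJ)/def2-SVP in the gas phase that comes to 30.8 kcal/mol.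

What becomes of that number when the kind of energy changes? The zero-point correction brings a barrier in electronic energy with zero-point energy above the reactant at its lowest located minimum at ωB97M-V/def2-TZVP//B3LYP-D3(BJ)/def2-SVP in the gas phase that comes to 27.9 kcal/mol. Enthalpy comes next, with a barrier in enthalpy above the reactant at its lowest located minimum at ωB97M-V/def2-TZVP//B3LYP-D3(BJ)/def2-SVP in the gas phase that comes to 27.4 kcal/mol. The harmonic treatment then gives a barrier in free energy (harmonic, 1 atm) above the reactant at its lowest located minimum at ωB97M-V/def2-TZVP//B3LYP-D3(BJ)/def2-SVP in the gas phase that comes to 28.6 kcal/mol.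

Does the treatment of the low modes move the free energy? The calculation arrives at a barrier in free energy (low modes after Grimme, 1 atm) above the reactant at its lowest located minimum at ωB97M-V/def2-TZVP//B3LYP-D3(BJ)/def2-SVP in the gas phase that comes to 28.6 kcal/mol.

And the standard state? The standard state of a free energy for a dissolved species fixes the reference concentration at which that free energy is counted. The harmonic modes give a barrier in free energy (harmonic, 1 M) above the reactant at its lowest located minimum at ωB97M-V/def2-TZVP//B3LYP-D3(BJ)/def2-SVP in the gas phase that comes to 28.6 kcal/mol. The low modes treated as before give a barrier in free energy (low modes after Grimme, 1 M) above the reactant at its lowest located minimum at ωB97M-V/def2-TZVP//B3LYP-D3(BJ)/def2-SVP in the gas phase that comes to 28.6 kcal/mol.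

What happens when the geometries stay and only the level of theory changes? The barrier in electronic energy above the reactant at its lowest located minimum in the gas phase, always with the saddle point and the minima on both sides as optimised at B3LYP-D3(BJ)/def2-SVP, comes to 27.1 kcal/mol at B3LYP-D3(BJ)/def2-SVP, 28.6 kcal/mol at B3LYP-D3(BJ)/def2-TZVP, 29.9 kcal/mol at M06-2X/6-311+G(d,p), 30.1 kcal/mol at M06-2X/def2-TZVP and 30.8 kcal/mol at ωB97M-V/def2-TZVP. Set against the level of the geometries, in electronic energy in the gas phase, the change from B3LYP-D3(BJ)/def2-SVP to B3LYP-D3(BJ)/def2-TZVP//B3LYP-D3(BJ)/def2-SVP raises the barrier, counted from the reactant at its lowest located minimum, by 1.5 kcal/mol. Against the same reference, in electronic energy in the gas phase, the change from B3LYP-D3(BJ)/def2-SVP to M06-2X/6-311+G(d,p)//B3LYP-D3(BJ)/def2-SVP raises the barrier, counted from the reactant at its lowest located minimum, by 2.8 kcal/mol. The remaining comparison is this one: in electronic energy in the gas phase, the change from B3LYP-D3(BJ)/def2-SVP to M06-2X/def2-TZVP//B3LYP-D3(BJ)/def2-SVP raises the barrier, counted from the reactant at its lowest located minimum, by 3.0 kcal/mol.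

What does a continuum medium around the molecule do to the electronic barrier? Going from the gas phase to a conductor-like polarizable continuum model of acetonitrile at B3LYP-D3(BJ)/def2-SVP, in electronic energy, moves the barrier, counted from the reactant at its lowest located minimum, by 0.4 kcal/mol, which counts as about the same, and going from the gas phase to the SMD (solvation model based on density) continuum model of acetonitrile at B3LYP-D3(BJ)/def2-SVP, in electronic energy, moves the barrier, counted from the reactant at its lowest located minimum, by 0.3 kcal/mol, which counts as about the same. Going from the gas phase to a conductor-like polarizable continuum model of toluene at B3LYP-D3(BJ)/def2-SVP, in electronic energy, moves the barrier, counted from the reactant at its lowest located minimum, by 0.1 kcal/mol, which counts as about the same, and going from the gas phase to the SMD (solvation model based on density) continuum model of toluene at B3LYP-D3(BJ)/def2-SVP, in electronic energy, moves the barrier, counted from the reactant at its lowest located minimum, by 0.0 kcal/mol, which counts as about the same.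

Where does the step lead? The former H5 now stands on N1, and the path ends at the dienamine `C=C(C)/C(=C\NC)OC(C)=O`. The step has a 5.0 kcal/mol reaction energy in electronic energy between the minima at the two ends of the path at B3LYP-D3(BJ)/def2-SVP in the gas phase. The calculation finds a 5.3 kcal/mol reaction energy in electronic energy between the minima at the two ends of the path at ωB97M-V/def2-TZVP//B3LYP-D3(BJ)/def2-SVP in the gas phase.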